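The step, bonds first, with the drawing to keep in view: `[CoH:5]<-1(<-[P:4](c2ccccc2)(C)C)(<-[C-]#[O+])(<-[CH:1](=[CH2:3]1)[C@@H]1O[C@@H]1/C=C/C#CC#CC#CC)<-[C-]#[O+]>>[Co:5](<-[C-]#[O+])(<-[P:4](C)(c1ccccc1)C)([CH2:3][CH2:1][C@H]1[C@H](O1)/C=C/C#CC#CC#CC)<-[C-]#[O+]`. C1-H5 forms while Co5-H5 and Co5-C1 turn into an agostic contact. What happens here is a hydride shift from cobalt to the inner carbon of a bound alkene. At the start Co5 holds dimethylphenylphosphine and two carbon monoxide ligands, along with the hydride H5 and the alkene C1-C3, held side-on. C1 carries an epoxide, and the ring's other carbon carries an enyne chain. C3 is the terminal alkene carbon, and in the end drawing it sits on Co5 as the alkyl carbon. The alkene starts lined up with the bond from Co5 to H5. On Co5, P4 starts beside H5, and at the end it still stands beside H5. Energies and coordinates were computed with a neural network potential, OrbMol v2; OrbMol v2 aims to copy ωB97M-V/def2-TZVPD, and a small network trained at that level on like steps corrected geometries and energies alike. All three points were computed as singlets.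

The forecaster saw the drawing, the kind of step, the method and a note on the starting form, but no number. The forecaster read the start as a saturated metal centre and the end as an unsaturated alkyl, whose new chain it expected to return a carbon-hydrogen bond to the open site as a weak contact. It reasoned that the step traded a side-on alkene hold and a strong metal-hydrogen bond for a carbon-hydrogen bond and a metal-carbon sigma bond, at the cost of the electron count, and it judged that these terms nearly cancelled, leaving a slight downhill drift from that contact and from relief of crowding. It reasoned that the carbonyls withdrew density and kept the hydride mobile, while the donating phosphine made H5 a little more hydridic and added some bulk. It judged that the alkene's alignment left little reorganisation to do. Against that, the forecaster weighed the need for H5 to reach C1, the internal carbon bearing the epoxide, which it took as hindered and slightly deactivated by the ring oxygen, and it set the distant enyne chain aside, settling on a modest barrier. It pictured the saddle point as a tight cyclic arrangement with H5 shared. Reasoning that hydrogen transfer from first-row metals ran early to middling, it expected Co5-H5 to stretch only slightly past its normal length and C1-H5 to stay long.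

Now for the results. Barriers count from the starting form, in gas-phase electronic energy. The step takes a climb of 3.8 kcal/mol to the saddle point. The barrier comes from a single initial conformer. The forecast of 10.0 kcal/mol for the barrier was 6.2 kcal/mol too high. The end lies 2.2 kcal/mol below the start, and the forecast of -3.0 kcal/mol for end minus start ended up 0.8 kcal/mol too low.

Next, the hydrogen in transit, the part worth copying into the notebook. C1-H5 is 1.62 Å in the transition structure and 1.18 Å at the end, and for C1-H5 at the transition state the guess stood at 1.68 Å, 0.06 Å too long. Co5-H5 is 1.50 Å at the saddle, against 1.48 Å at the start and 1.71 Å at the end, and the guess for Co5-H5 at the transition state, 1.54 Å, lay 0.04 Å too long. At the transition state Co5-C1 measures 2.12 Å; it is 2.17 Å at the start and 2.20 Å at the end. Then the carbon that ends up as the alkyl end of the chain: Co5-C3 is 2.06 Å at the transition state and 1.95 Å at the end, and the angle C3-Co5-H5 is 89° at the saddle. At the start C1-C3 is 1.37 Å, at the saddle point 1.41 Å, at the end 1.50 Å. Co5-P4 goes from 2.17 Å at the start to 2.20 Å at the saddle and to 2.23 Å at the end. It is not drawn, but at the end H5 and C1 are still held by Co5, an agostic contact.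

Last notes for the margin. One arrangement of the ligands was computed, and no other reactive group of the molecule was examined. Electronic energies contain no zero-point energy, while a hydrogen moves in this step.

The drawing fixed which carbon ends on cobalt, and the calculation did not choose it.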